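`C[N-:2][N+:3]#[C:6]C(F)(F)F.CC(C)[C:8](C)=[CH2:7]`

The forecaster thought at once of C8 on seeing the two structures. Here they are, with the reacting atoms labelled: `C[N-:2][N+:3]#[C:6]C(F)(F)F.CC(C)[C:8](C)=[CH2:7]>>CC(C)[C@@:8]1(C)[C:6](C(F)(F)F)=[N:3][N:2](C)[CH2:7]1`. As drawn, from left to right, this step is a 1,3-dipolar cycloaddition of a nitrile imine to an alkene. Partner A is `C[N-:2][N+:3]#[C:6]C(F)(F)F`, which bears N2, N3 and C6, and partner B is `[CH2:7]=[C:8](C)C(C)C`, which bears C7 and C8.

Read partner A from end to end. N2 carries a methyl group, C6 carries the trifluoromethyl group, and N3 stands between them. Now partner B. C7 is a methylene end, and C8 carries a methyl group and an isopropyl group. What has to happen? Two bonds form, C6-C8 and N2-C7, and a five-membered ring closes through N2, N3, C6, C8 and C7. C8-C7 drops to a single bond, and C6-N3 goes from a triple to a double bond. Notice what this does to C8: in the product it is bonded to four carbon atoms.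

Now take the forecaster's seat. How high should the barrier be? The forecaster reasoned that the trifluoromethyl group would make C6 the electrophilic end of the dipole. It reasoned that the terminal C7 would be the most nucleophilic carbon of the alkene. The pairing drawn here, C6 with C8, should then be the mismatched one. The forecaster argued that building a quaternary centre at C8 would raise the barrier as well. It thought that an electron-rich alkene and an electron-poor dipole would still react with reasonable ease. From all this the forecaster guessed a figure for the barrier above the complex of the two partners.

And the two forming bonds at the transition state? The forecaster reasoned that the mismatch and the new quaternary centre would keep C6-C8 long. It expected N2-C7 to advance further toward the open terminal carbon, and that bond should be the shorter one. The forecaster assumed that both would still be some way from their final lengths. It pictured the alkene as only partly pyramidalized and the dipole as already bent toward the ring. The forecaster concluded that the transition state would be central.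

Now the calculation, with one convention to settle before any energy appears. Unless something else is named, barriers are counted from the complex of the two partners and given in electronic energy, in the gas phase, at ωB97M-V/def2-TZVP//B3LYP-D3(BJ)/def2-SVP.

How high is the climb, then? The barrier in electronic energy above the complex of the two partners in the gas phase, always with the saddle point and the minima on both sides as optimised at B3LYP-D3(BJ)/def2-SVP, comes to 8.8 kcal/mol at B3LYP-D3(BJ)/def2-SVP, 10.5 kcal/mol at B3LYP-D3(BJ)/def2-TZVP, 8.4 kcal/mol at PBE0-D3(BJ)/def2-SVP, 11.6 kcal/mol at ωB97X-D/6-311+G(d,p) and 12.0 kcal/mol at ωB97M-V/def2-TZVP. The blind forecast of 15.0 kcal/mol for the barrier in electronic energy above the complex of the two partners at ωB97M-V/def2-TZVP//B3LYP-D3(BJ)/def2-SVP in the gas phase came out 3.0 kcal/mol too high.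

Does the path pause anywhere on the way up? The path runs in one stage. What does it cost each partner to reach the geometry of the saddle point? The electronic distortion energy of partner A at B3LYP-D3(BJ)/def2-SVP in the gas phase, 12.0 kcal/mol, is larger than that of partner B, 5.0 kcal/mol. Set against this cost comes an electronic interaction energy of -14.9 kcal/mol between the two distorted partners at the transition state at B3LYP-D3(BJ)/def2-SVP in the gas phase. And the far end of the path? The ring closes with a -69.0 kcal/mol reaction energy in electronic energy between the minima at the two ends of the path at ωB97M-V/def2-TZVP//B3LYP-D3(BJ)/def2-SVP in the gas phase.

Back to the saddle point, and to the carbon-carbon contact. The optimised structure has C6-C8 measuring 2.37 Å at the transition state. The forecast of 2.35 Å for C6-C8 came out 0.02 Å too short, which counts as a hit. Move on to the nitrogen-carbon contact, where the structure shows N2-C7 measuring 2.41 Å. The forecast of 2.15 Å for N2-C7 came out 0.26 Å too short. For scale, the finished ring has C6-C8 measuring 1.53 Å at the product end of the path and N2-C7 measuring 1.46 Å.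

How far have the bonds come? By bond order is meant the Wiberg bond order in the IAO basis, by charge the IAO charge, at B3LYP-D3(BJ)/def2-SVP. The bond order of C6-C8 at the transition state, 0.23, and that of N2-C7, 0.22, are about the same. In the same structure, the bonds inherited from the two partners show a C6-N3 bond order of 1.99 at the transition state, a C8-C7 bond order of 1.66 and an N2-N3 bond order of 1.52. C6-C8 has covered 24% of the way to its product bond order, and N2-C7 has covered 22% of the way to its product bond order. C6-C8 and N2-C7 are about equally far along at the transition state. On average the two forming bonds stand at 23% of their change in bond order at the transition state. Where, then, does the saddle point lie on the path? The blind forecast that the transition state would be central does not hold: this is an early transition state.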